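`Fc1ccc(C[S@H+:5][SiH2-:2])cc1>>Fc1ccc(C[S:5][SiH3:2])cc1`

`Fc1ccccc1C[S@@H+:5][SiH2-:2]>>Fc1ccccc1C[S:5][SiH3:2]`

Each of the two reactions drawn here, read from left to right, is a shift of a hydrogen from sulfur to silicon in the Lewis adduct of a silylene with a single thiol molecule, the second half of the insertion into the S-H bond, computed in the gas phase.

What stays the same in the 4-fluorophenyl member, the first reaction drawn, and the 2-fluorophenyl member, the second, is the reacting core. S5 carries three things: a methylene group leading to a benzene ring, a hydrogen, H5, and the silicon atom Si2, which has two hydrogens of its own. As drawn, S5 bears the positive formal charge and Si2 the negative one. In both members H5 passes from sulfur to silicon: the Si2-H5 bond forms and the S5-H5 bond breaks. S5 and Si2 stay joined. The one thing that differs is where a single fluorine atom sits on the six-membered ring. It stands on no atom that gains or loses a bond and on no neighbour of one; it is further off. In the 4-fluorophenyl member, the carbon bearing fluorine lies across the ring from the carbon holding the methylene group, five bonds from S5. In the 2-fluorophenyl member, it is the ring carbon right beside that one, three bonds from S5. The products are neutral sulfides with no formal charges: S5 links the methylene group to a silicon carrying three hydrogens, H5 among them.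

The two barriers have the same kind of zero: the reactant at its lowest located minimum; at 1.0 kcal/mol or less a gap counts as too close to call; the geometries come from B3LYP-D3(BJ)/def2-SVP for both levels; every barrier below is an electronic energy in the gas phase.

The 4-fluorophenyl member's barrier stands at 15.9 kcal/mol and the 2-fluorophenyl member's at 17.1 kcal/mol at B3LYP-D3(BJ)/def2-SVP: the two lie 1.2 kcal/mol apart, and the 4-fluorophenyl member has the lower barrier.

At B3LYP-D3(BJ)/def2-TZVP the calculation gives 17.2 kcal/mol for the 4-fluorophenyl member and 18.7 kcal/mol for the 2-fluorophenyl member; between the two lies a gap of 1.5 kcal/mol, the 4-fluorophenyl member being the lower.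

The barriers move by +1.3 kcal/mol for the 4-fluorophenyl member and by +1.6 kcal/mol for the 2-fluorophenyl member between B3LYP-D3(BJ)/def2-SVP and B3LYP-D3(BJ)/def2-TZVP; taken as the 2-fluorophenyl member's barrier less the 4-fluorophenyl member's, the gap is +1.2 kcal/mol at B3LYP-D3(BJ)/def2-SVP and +1.5 kcal/mol at B3LYP-D3(BJ)/def2-TZVP, a move of 0.3 kcal/mol.

For the 123 pairs counted in this class, which 117 reactions make up, the same change of level moves a barrier by 1.3 kcal/mol in the median and a pair's gap by 0.2 kcal/mol, sizes without sign; eight of ten gaps move by 0.4 kcal/mol or less; of the 50 pairs whose gap is called at B3LYP-D3(BJ)/def2-SVP, the order at B3LYP-D3(BJ)/def2-TZVP is the same in 41, the reverse in none and too close to call in 9; this pair is one of those counted.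

Should a further pair of this class come up, the gap at B3LYP-D3(BJ)/def2-TZVP is usually found within 0.4 kcal/mol of the gap at B3LYP-D3(BJ)/def2-SVP; the barriers themselves move at least twice as far: 1.3 kcal/mol in the median against 0.2 kcal/mol; these numbers leave aside how near either level comes to the truth.

This pair's gap moves by 0.3 kcal/mol, within the allowance of 0.4 kcal/mol; the pair's order holds: the 4-fluorophenyl member has the lower barrier at B3LYP-D3(BJ)/def2-SVP and at B3LYP-D3(BJ)/def2-TZVP.

How often such an estimate holds was counted on some computed cases of the class; for further cases it may hold less often.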